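The step `C[CH:5]([C:9]#[CH:4])[C:2](N)=O>>C[CH:5]=[C:9]=[CH:4][C:2](N)=O` has one bond to make, C2-C4, and one to break, C5-C2. What is called its class here: steps of two public data sets, computed anew, whose bonds form, break and change in order between the same elements and in the same pattern as this one's. The reactant, `[CH:4]#[C:9][CH:5](C)[C:2](N)=O`, is a primary amide with a terminal alkyne on the carbon next to its carbonyl group. That carbon is C5, and it carries four different substituents: one hydrogen, a methyl group, the alkyne carbon C9 and the carbonyl carbon C2. C9 is the internal alkyne carbon; it bears no hydrogen and is triply bonded to C4. C4 is the terminal alkyne carbon and bears one hydrogen. C2 holds a doubly bonded oxygen and an amino group, and these stay as drawn on both sides of the equation, so the amide group remains whole and changes its point of attachment from C5 to C4. The step is an isomerisation of a single molecule, and no other species enters the drawn equation. The reacting atoms are the four carbons C2, C4, C5 and C9, and at the saddle point they form a ring of four atoms. As C5-C2 breaks and the new bond C2-C4 forms, C5-C9 rises to a double bond and C9-C4 goes from a triple to a double bond. The product, `C[CH:5]=[C:9]=[CH:4][C:2](N)=O`, is an allene with C9 as its central carbon: C5 now bears its methyl group and hydrogen at one end, and C4 bears the amide carbonyl carbon C2 and its hydrogen at the other. The carbon skeleton, branched at C5 in the reactant, is unbranched in the product. The geometries come from B3LYP-D3(BJ)/def2-SVP; the barriers, electronic energies in the gas phase, count from the minimum at the reactant end of the path. At B3LYP/def2-SVP this step's barrier is 76.5 kcal/mol, at B3LYP-D3(BJ)/def2-SVP 75.7 kcal/mol: a move by -0.8 kcal/mol. Over 32 steps of the class, computed alike, that change has a median of -0.9 kcal/mol; its middle eight tenths run from -1.7 kcal/mol to -0.5 kcal/mol: this step lies inside that span. A next step of this class computed alike: its barrier at B3LYP/def2-SVP plus the class's median, give or take 0.8 kcal/mol, is what to expect at B3LYP-D3(BJ)/def2-SVP: it held in eight of ten or more of these steps. For this step too the sum came within the allowance: 75.6 kcal/mol, 0.1 kcal/mol from its barrier at B3LYP-D3(BJ)/def2-SVP; with nothing added the two barriers lie 0.8 kcal/mol apart; this step is itself among the 32 steps counted.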